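The bonds to be made and changed go by the atom labels of the drawn reaction: `Fc1cc(F)cc([C:5](=[O:9])[N-:6][N+:7]#[C:1]c2ccccc2)c1>>Fc1cc(F)cc(-[c:5]2[o:9][c:1](-c3ccccc3)[n:7][n:6]2)c1`. As drawn, from left to right, this step is a ring closure of an N-acyl nitrile imine to a 1,3,4-oxadiazole.

Reading the scheme the way one reads any route on a whiteboard, one new bond goes on the list: C1-O9 forms. C1 is the nitrile imine carbon, and O9 is the carbonyl oxygen on C5. No bond breaks in this step. Three bonds stay in place and change their order. With the product written with localised double bonds, C1-N7, a triple bond in the reactant, drops to a double bond. C5-O9, a double bond in the reactant, drops to a single bond. N6-C5, a single bond in the reactant, rises to a double bond. The nitrogen-nitrogen bond stays where it is and appears on neither list.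

The reactant is one open chain of reacting atoms, running O9, C5, N6, N7, C1. It is neutral overall, with a formal negative charge on N6 and a formal positive charge on N7. Joining the two ends of that chain, C1 and O9, closes the ring, so this is a reaction within one molecule. Nothing enters and nothing leaves, and no hydrogen moves: reactant and product are isomers.

Now the groups. C5 carries a benzene ring with two fluorine atoms, both meta to the point of attachment, so neither fluorine sits on a reacting atom. C1 carries a phenyl ring with no substituent. N6 and N7 carry no group at all: N6 is bonded to C5 and N7, and N7 to N6 and C1. O9 is bonded to C5 alone in the reactant.

The middle ring of the product has five members: two carbons, two nitrogens and one oxygen. In that product O9 stands between C5 and C1, each of which keeps its aryl group, and N6 and N7 sit side by side. The formal charges of the reactant are gone from the product as drawn.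

How far a bond has come means the share that it has made of its change in Wiberg bond order between the path's two ends; energies are electronic, at B3LYP-D3(BJ)/def2-SVP, in the gas phase, counted from the minimum at the reactant end of the path. 6.8 kcal/mol up to the saddle point, -31.2 kcal/mol from end to end of the path. At the saddle point C1-O9 measures 2.30 Å (bond order 0.22). 17%: so far the forming bond has come at the saddle point; over 44 steps of the class, computed alike, the median is 16%, and the middle eight tenths run from 16% to 17%: this step lies at the upper edge of that span, within a point of its end. Up to a reaction energy of -31.9 kcal/mol, their median, these steps make up the more downhill half, with saddle points at a median of 16%; the other half at 17%: within a point of each other: in this class the two halves do not part; this step is of the less downhill half. Over 116 classes computed alike the classes' saddle points lie at a median of 27% in the most downhill third of the classes, by their median reaction energies (-107.7 kcal/mol to -31.9 kcal/mol), of 40% in the middle third and of 51% in the third at the uphill end (-6.0 kcal/mol to +37.8 kcal/mol); this step's class, at -31.9 kcal/mol, stands in the first third; for related steps textbooks know this direction, the more downhill the earlier the saddle point, as the Hammond postulate. On a next step of this step's class allow for one point to either side of the class's median: eight of ten or more of its steps lie within that. B3LYP-D3(BJ)/def2-SVP puts this step's reaction energy too high: on the same geometries ωB97M-V/def2-TZVP gives -39.5 kcal/mol. At ωB97M-V/def2-TZVP the median reaction energy for this step's class would be about -41 kcal/mol in place of -31.9 kcal/mol.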